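Which bonds change in the step `N/[C:4]([CH:8]=O)=[C:5](\N)[CH:7]=O>>N[C:4]#[C:5]N.O=[CH:8][CH:7]=O`, and where does its barrier stand among the steps of its class?

C7-C8 has to be made, while C5-C7 and C4-C8 have to be broken. By its class are meant the steps of two public data sets, computed anew, that share its pattern of bonds formed, broken and changed in order between the same elements.

The reactant is a dialdehyde built on a chain of four carbons, in the order C8, C4, C5, C7. The two inner carbons, C4 and C5, are joined by a double bond and carry no hydrogen. C4 bears an amino group and the formyl carbon C8, and C5 bears an amino group and the formyl carbon C7. As drawn, the two amino groups stand on the same side of that double bond, so the two formyl groups share the other side. Each of C7 and C8 carries one hydrogen and a double bond to oxygen, and each has a single carbon neighbour in the reactant.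

The carbon-nitrogen bonds, the carbon-oxygen double bonds and the carbon-hydrogen bonds of the formyl groups are the same on both sides of the arrow. All four bonds that change lie among the carbons C4, C5, C7 and C8, and at the saddle point these reacting atoms form a ring of four atoms.

The one reactant gives two molecules. One is diaminoethyne, in which C5-C4 is now a triple bond with one amino group on each of its carbons. The other is glyoxal, in which the new bond C7-C8 links two formyl groups.

Barriers from the minimum at the reactant end of the path, in electronic energy, in the gas phase, on geometries optimised at B3LYP-D3(BJ)/def2-SVP. At M06-2X/def2-TZVP this step's barrier is 93.5 kcal/mol, at ωB97M-V/def2-TZVP 92.3 kcal/mol: a move by -1.2 kcal/mol. Eight of ten of the 64 steps of its class computed alike show a move between -2.3 kcal/mol and +1.7 kcal/mol, with a median of -0.1 kcal/mol: this step lies inside that span. The class's median move, -0.1 kcal/mol, is small: what counts on a next step of this class computed alike is the allowance: the barrier at M06-2X/def2-TZVP with the median added came within 2.2 kcal/mol of the barrier at ωB97M-V/def2-TZVP in eight of ten or more of these steps. On this step itself 93.5 kcal/mol with the median added gives 93.4 kcal/mol, 1.1 kcal/mol from the 92.3 kcal/mol at ωB97M-V/def2-TZVP: within that allowance; with nothing added the two barriers lie 1.2 kcal/mol apart; this step is one of the 64 steps counted.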